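In the reactant `CO[C:8]1=[CH:6][C@@H:2](c2ccccc2)[O:3][C:1](=O)[CH2:5]1`, a methoxy group sits on C8, a phenyl group on C2 and an exocyclic carbonyl oxygen on C1. The step as drawn is `CO[C:8]1=[CH:6][C@@H:2](c2ccccc2)[O:3][C:1](=O)[CH2:5]1>>CO[C:8](/[CH:6]=[CH:2]\c1ccccc1)=[CH2:5].O=[C:1]=[O:3]`. As drawn, from left to right, this step is a retro-hetero-Diels-Alder loss of carbon dioxide from a 3,6-dihydro-2-pyranone to a diene.

The reactant is a six-membered ring of five carbons and one oxygen, running C1, O3, C2, C6, C8, C5 and back to C1. C1 is the carbonyl carbon of a cyclic ester: besides its exocyclic oxygen, it is bonded to the ring oxygen O3 and to C5. C2 is a stereocentre, carrying the phenyl group and one hydrogen, and it links O3 to C6. C6 bears one hydrogen and is joined by the only double bond of the ring to C8, which holds the methoxy group. C5 is a methylene carbon between C8 and C1.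

Two ring bonds break: C5-C1 and C2-O3. Both end at the C1-O3 unit, which leaves the ring with its exocyclic oxygen as carbon dioxide, `O=[C:1]=[O:3]`. O3-C1 rises to a double bond. C8-C6 drops to a single bond. C5-C8 rises to a double bond, and C6-C2 rises to a double bond. The chain of four carbons left behind is the open diene `[CH2:5]=[C:8](/[CH:6]=[CH:2]\c1ccccc1)OC`: C5 is now a methylene end, C8 bears the methoxy group between its two chain neighbours, and C2 is no longer a stereocentre, with the phenyl group and C8 drawn cis across C6-C2.

Both barriers are electronic energies in the gas phase, counted from the reactant at its lowest located minimum, on geometries from B3LYP-D3(BJ)/def2-SVP. This step's barrier is 39.9 kcal/mol at M06-2X/def2-TZVP and 38.6 kcal/mol at ωB97M-V/def2-TZVP: it moves by -1.3 kcal/mol. That move has a median of -1.4 kcal/mol in its class (476 steps computed alike) and runs from -1.8 kcal/mol to -0.9 kcal/mol in eight of ten: this step lies inside that span. Add the class's median to a barrier at M06-2X/def2-TZVP: in eight of ten or more of these steps the sum lay within 0.5 kcal/mol of the barrier at ωB97M-V/def2-TZVP; on a next step of the class allow for as much. For this step the sum is 38.5 kcal/mol and the barrier at ωB97M-V/def2-TZVP 38.6 kcal/mol: 0.1 kcal/mol apart, within the allowance.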